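`CC[c:1]1o[cH:2][cH:7][cH:4]1.C[N:3]=[O:6]>>CC[C@@:1]12O[C@@H:2]([CH:7]=[CH:4]1)[N:3](C)[O:6]2`

`Br[c:1]1o[cH:2][cH:7][cH:4]1.C[N:3]=[O:6]>>C[N:3]1[C@H:2]2O[C@:1](Br)([CH:4]=[CH:7]2)[O:6]1`

The two reactions drawn here belong to one class: read from left to right, each is a hetero-Diels-Alder reaction of a diene with a heterodienophile.

The ethyl member and the bromo member share one partner, nitrosomethane, which has a methyl group on N3 and a double bond between N3 and O6. They also share the furan ring: four carbons in the order C1, C4, C7, C2, closed by the ring oxygen that links C1 to C2. Those four carbons are the diene, and N3 and O6 are the two atoms it picks up. Two bonds form, C2-N3 and C1-O6, one at each end of the diene. No bond breaks outright. In the drawn product, C2-C7 drops to a single bond, as does C4-C1. C7-C4 rises to a double bond, and N3-O6 drops to a single bond. One group changes. The ethyl member has an ethyl group on C1, and the bromo member has a bromine atom there, so the changed group sits directly on an atom that takes a new bond. C2 carries a hydrogen in both. Each product is a bridged bicycle with C1 and C2 as bridgeheads, joined by three bridges: the ring oxygen, the C7-C4 double bond, and the N3-O6 link.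

The zero of both barriers is the separated molecules; which barrier is the lower is said only for gaps over 1.0 kcal/mol; the numbers compared are electronic energies in the gas phase; the energies at both levels rest on the geometries optimised at B3LYP-D3(BJ)/def2-SVP.

At B3LYP-D3(BJ)/def2-SVP, the ethyl member has a barrier of 14.7 kcal/mol and the bromo member one of 16.0 kcal/mol, a gap of 1.3 kcal/mol with the ethyl member as the lower.

At B3LYP-D3(BJ)/def2-TZVP the barrier is 18.3 kcal/mol for the ethyl member and 19.8 kcal/mol for the bromo member; the gap is 1.5 kcal/mol, and the lower barrier is the ethyl member's.

Going from B3LYP-D3(BJ)/def2-SVP to B3LYP-D3(BJ)/def2-TZVP, the barrier of the ethyl member moves by +3.6 kcal/mol, that of the bromo member by +3.8 kcal/mol; the gap between the two, counted as the bromo member's barrier less the ethyl member's, changes from +1.3 kcal/mol to +1.5 kcal/mol, by 0.2 kcal/mol.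

With 509 pairs of 516 reactions of this class counted, a gap moves by 0.3 kcal/mol in the median where a barrier moves by 3.8 kcal/mol (sizes alone), and by 0.9 kcal/mol or less in eight pairs of ten; 357 of the pairs have a gap that is called at B3LYP-D3(BJ)/def2-SVP: at B3LYP-D3(BJ)/def2-TZVP the order is kept in 334 of these, turned round in 1 and too close to call in 22; this pair is one of those counted.

As for a further pair of this class, the estimate of the gap at B3LYP-D3(BJ)/def2-TZVP is the gap at B3LYP-D3(BJ)/def2-SVP, to within 0.9 kcal/mol in eight cases of ten; against a gap's 0.3 kcal/mol, a barrier's own median move is 3.8 kcal/mol: twice as much or more; these numbers leave aside how near either level comes to the truth.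

This pair's gap moves by 0.2 kcal/mol, within the 0.9 kcal/mol that eight of ten keep; the pair's order holds: the ethyl member has the lower barrier at B3LYP-D3(BJ)/def2-SVP and at B3LYP-D3(BJ)/def2-TZVP.

How often such an estimate holds was counted on some computed cases of the class; for further cases it may hold less often.

The members are compared by their exo transition states, and the endo ones are left out.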